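What a forecaster could see here was the drawing of both ends, the bonds that change, the level and the medium; what it could not see was any number from the calculation. The step as drawn is `C[C:8](=O)[C@H:9](C)/[C:3](C)=[CH:2]\C>>C[C:8](=O)[C@@H:2](C)/[C:3](C)=[CH:9]\C`. C8 is the carbonyl carbon, and it holds the oxygen and a methyl group. In the reactant it is bonded to C9, which also bears a methyl group and a hydrogen. C9 is joined to C3, which bears a methyl group and carries the double bond to C2. C2 bears a further methyl group and a hydrogen. In the product the same atoms are joined the other way round: C8 sits on C2, and the double bond runs from C3 to C9. So the acyl group moves from one end of the three-carbon unit to the other. The C8-C2 bond forms and the C9-C8 bond breaks. C3-C2 drops to a single bond and C9-C3 rises to a double bond. Two questions stand open from the drawing alone: how high the step is, and what the structure at the top looks like.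

The forecaster reasoned that both ends were alike in connectivity and in where their methyl groups stood. It concluded that the transition state should sit at the midpoint of the path. C8 was expected to bridge C9 and C2 evenly. That position would count as central. The forecaster thought of this shift as a thermally forbidden one. It reasoned that the acyl carbon could not invert the way an alkyl carbon could. The transition state was thought to have strong diradical character. The allyl and acyl fragments should stand nearly apart there. The forecaster judged that the methyl groups and the carbonyl oxygen would not remove the cost of essentially breaking a carbon-carbon bond. The barrier should carry that cost. The forecaster pictured C8-C2 and C9-C8 as equally long partial bonds stretched past a normal single bond. It expected them to stop short of full separation.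

Now to the calculation, one item at a time, beginning with the energy. Unless something else is named, an energy here is an electronic energy at ωB97M-V/def2-TZVP on geometries from B3LYP-D3(BJ)/def2-SVP in the gas phase, and a barrier is counted from the minimum at the reactant end of the path. Between the two ends of the step stands a reaction energy of 0.0 kcal/mol in electronic energy between the minima at the two ends of the path at ωB97M-V/def2-TZVP//B3LYP-D3(BJ)/def2-SVP in the gas phase. The height of the step is the next item. For the climb itself, the calculation gives a barrier in electronic energy above the minimum at the reactant end of the path at ωB97M-V/def2-TZVP//B3LYP-D3(BJ)/def2-SVP in the gas phase that comes to 65.3 kcal/mol. The blind forecast of 48.0 kcal/mol for the barrier in electronic energy above the minimum at the reactant end of the path at ωB97M-V/def2-TZVP//B3LYP-D3(BJ)/def2-SVP in the gas phase was 17.3 kcal/mol too low.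

The route over that barrier is simple to describe: the path has a single stage, and the saddle point has a single imaginary frequency of 688i cm-1. The reacting atoms C8, C9, C3 and C2 form a ring of four atoms at the transition state.

Now the new bond between C8 and C2. At one end of the path stands C8-C2 measuring 1.53 Å at the product end of the path, and the saddle point has C8-C2 measuring 2.12 Å at the transition state. The forecast of 2.25 Å for C8-C2 was 0.13 Å too long, which counts as a hit. The bond that breaks is the next one to look at. The path starts from C9-C8 measuring 1.53 Å at the reactant end of the path, and the saddle point has C9-C8 measuring 2.09 Å at the transition state. The forecast of 2.25 Å for C9-C8 was 0.16 Å too long.

A chemist also wants to know what the electrons and the atoms are doing at the top. Bond orders are Wiberg bond orders in the IAO basis and charges are IAO charges, at B3LYP-D3(BJ)/def2-SVP. The two bonds in play show C8-C2 with a bond order of 0.38 at the transition state and C9-C8 with a bond order of 0.39. Inside the three-carbon unit the structure has C9-C3 with a bond order of 1.25 and C3-C2 with a bond order of 1.25. The charges can be read atom by atom. The carbonyl carbon carries a charge of 0.39 e on C8 at the reactant end of the path and a charge of 0.37 e on C8 at the transition state. The carbon that gives up the acyl group has a charge of -0.15 e on C9 at the reactant end of the path and a charge of -0.20 e on C9 at the transition state. The carbon that receives it has a charge of -0.15 e on C2 at the reactant end of the path and a charge of -0.21 e on C2 at the transition state.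

The motion across the top can be split between the two bonds. C8-C2 makes up 48% of the stretching of the two forming and breaking bonds in the imaginary mode, and C9-C8 makes up 52% of the stretching of the two forming and breaking bonds in the imaginary mode. How far has each bond come? C8-C2 has made 39% of its change in bond order at the transition state, and C9-C8 has made 60% of its change in bond order. At the transition state, C8-C2 is less advanced than C9-C8. The saddle point has a synchronicity of 0.80 at the transition state. The two forming and breaking bonds have made 49% of their change in bond order on average at the transition state. The blind forecast that the transition state would be central holds: this is a central transition state.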